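The bonds to be made and broken are read off the drawn reaction, `C[C:5]#[N+:7][CH2-:9].COC(OC)/[CH:2]=[CH:6]/C>>COC(OC)[C@@H:2]1[CH2:9][N:7]=[C:5](C)[C@H:6]1C`. The step drawn here, read from left to right, is a 1,3-dipolar cycloaddition of a nitrile ylide to an alkene. Two bonds form, C5-C6 and C9-C2, and no bond is drawn as breaking. The nitrile ylide has a chain of three reacting atoms, C5, N7 and C9. C5 carries a methyl group and a triple bond to N7, N7 bears the formal positive charge, and C9 is a methylene carbon with the formal negative charge. The alkene has a trans double bond between C2 and C6. C2 bears a hydrogen and a dimethoxymethyl group, and C6 bears a hydrogen and a methyl group. The two ends of the ylide, C5 and C9, bond to C6 and C2 respectively, and C6-C2 drops to a single bond. New in the product is an uncharged five-membered ring of C2, C9, N7, C5 and C6, with a double bond between C5 and N7. C2 and C6 are now stereocentres, each still bearing one hydrogen and its substituent. Electronic energies in the gas phase, barriers from the separated molecules; both levels on geometries from B3LYP-D3(BJ)/def2-SVP. From M06-2X/def2-TZVP to ωB97M-V/def2-TZVP this step's barrier goes from 6.9 kcal/mol to 6.6 kcal/mol: by -0.3 kcal/mol. For that change the class's median is -0.2 kcal/mol over 250 steps computed alike; eight of ten lie between -0.5 kcal/mol and +0.1 kcal/mol; this step lies inside that span. Little comes from the class's median move, -0.2 kcal/mol, so look to the allowance; the barrier at ωB97M-V/def2-TZVP of a next step computed alike is estimated by its barrier at M06-2X/def2-TZVP with the class's median added, give or take 0.3 kcal/mol: for eight of ten or more of the counted steps the allowance was enough. With nothing added this step's barriers at M06-2X/def2-TZVP and at ωB97M-V/def2-TZVP lie 0.3 kcal/mol apart; the sum with the median, 6.7 kcal/mol, is 0.1 kcal/mol off, within the allowance. This step belongs to the 250 steps counted.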